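`c1ccc(Cc2c[n:3][c:1]([NH:5][C:4]([c:6]3n[nH]c4ccccc43)=[O:7])s2)cc1`

On both sides of the step the skeleton stays the same: a benzene ring joined through a methylene carbon to a thiazole ring, the thiazole carbon C1 carrying the amide nitrogen N5, and the carbonyl carbon C4 carrying C6 of an indazole ring. The molecule is drawn here: `c1ccc(Cc2c[n:3][c:1]([NH:5][C:4]([c:6]3n[nH]c4ccccc43)=[O:7])s2)cc1`. No bond forms or breaks: this is a rotation around the bond from carbon to nitrogen of an N-aryl amide. The moving part is C4-N5; O7 sits on C4 beside C6, and H5 sits on N5 beside C1. Both geometries and energies are those of a neural network potential, OrbMol v2. C1 lies in the thiazole ring between N3 and the ring sulfur, and C6 lies in the indazole ring beside a ring nitrogen, with the fused benzene ring on its other flank. Each of these rings can follow the turn through its own single bond, and the drawing leaves the extent open.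

Which neighbour of N5 holds the side of O7 at each end? What happens to the length of C4-N5 as the turn proceeds? Does N5 keep its substituents in one plane? Do the bonds on either flank stay still? What does the turn cost in energy, and what does the way back cost?

The side of O7 is held by C1 before the turn and by H5 after the turn. Following the torsions gives the path of each atom. Before the turn the torsion angle O7-C4-N5-H5 is about 180°, at the saddle point 69°, after the turn about 10°. The torsion angle O7-C4-N5-C1 runs from about -5° through -63° at the saddle point to about -160°. At the transition state C1 and H5 straddle the carbonyl plane and lean toward O7. Attention now passes to the axis and to N5. At the transition state C4-N5 comes to 1.44 Å; it is 1.36 Å before the turn and 1.38 Å after the turn. The angle sum at N5 reads about 345° in the transition structure, against 360° before the turn and 359° after the turn. The flanks come next. N5-C1 turns as well on the way. The tilt about N5-C1, counted from flat, goes from about 0° before the turn to about 35° in the transition state and to about 15° after the turn. C4-C6 turns as well on the way. C4-C6 moves from 1.48 Å before the turn to 1.47 Å at the transition state and to 1.48 Å after the turn.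

The energies belong to this same path. Energies are gas-phase electronic energy, counted from the starting form. The turn requires a 20.0 kcal/mol barrier. The path began from one starting conformer. Counted from the start, the final form is 9.7 kcal/mol higher. OrbMol v2 approximates ωB97M-V in def2-TZVPD. The energy account closes with 10.3 kcal/mol for the reverse step. Just one of the two ways over the top was followed.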